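Let me set out what the forecaster could see. It had the structures, the list of bonds that change, the method and the medium. It had no number from the calculation. I keep that boundary in mind and go step by step.

I begin with the structures. The reactant is `[H]/N=C1\OC[O:8][CH2:7]1`, a five-membered ring. C7 is a ring carbon that carries two hydrogens, H7a and H7b. Its ring neighbours are O8 and the carbon that bears the imine nitrogen. The whole step is `[H]/N=C1\OC[O:8][CH2:7]1>>[H][H].[H]/N=C1\OC[O+:8]=[C-:7]1`. C7-H7a breaks. C7-H7b breaks. H7a-H7b forms. Dihydrogen leaves, and C7 is left with two neighbours. The product is drawn with a negative formal charge on C7 and a positive one on O8. The three reacting atoms, C7, H7a and H7b, make up a ring of three at the saddle point.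

Now the forecast. The forecaster reasoned that two carbon-hydrogen bonds are traded for one bond between the hydrogens and a two-coordinate carbon. It expected this trade to be very costly. The forecaster concluded that the transition state should therefore be late, and that it would look like the ring fragment beside an almost finished hydrogen molecule. It also expected an unsymmetrical geometry, with one hydrogen staying close to carbon while the other would have moved out toward its partner. The forecaster assumed that H7b would be the departing one, with a stretched distance to C7. The distance between the two hydrogens should, in the forecaster's view, already be close to that of free dihydrogen. For the barrier, the forecaster reasoned that it should sit somewhat above the cost of the reaction, since bringing the two hydrogens together would add its own price.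

Next, the geometry. I start from the reactant minimum, where the calculation gives C7-H7a at 1.10 Å at the reactant end of the path and C7-H7b at 1.11 Å. At the saddle point it gives lengths of 0.92 Å for H7a-H7b and 1.32 Å for C7-H7a and 1.89 Å for C7-H7b at the transition state. For reference, the finished molecule has H7a-H7b at 0.76 Å at the product end of the path. On the two bonds from carbon to hydrogen, C7-H7b at the transition state, 1.89 Å, is longer than C7-H7a, 1.32 Å.

How far have the bonds changed? I need a convention here: by bond order is meant the Wiberg bond order in the IAO basis, by charge the IAO charge, at B3LYP-D3(BJ)/def2-SVP. With that fixed, the calculation finds that H7a-H7b has covered 47% of the way to its product bond order at the transition state, and that C7-H7b has covered 58% of the way to its product bond order. Averaged, the three forming and breaking bonds have made 51% of their change in bond order on average. As for the shape of the path, the path has a single stage.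

Now the energy. The convention comes in once: unless something else is named, an energy here is an electronic energy at ωB97M-V/def2-TZVP on geometries from B3LYP-D3(BJ)/def2-SVP in the gas phase, and a barrier is counted from the minimum at the reactant end of the path. The calculation gives a 91.9 kcal/mol barrier in electronic energy above the minimum at the reactant end of the path at ωB97M-V/def2-TZVP//B3LYP-D3(BJ)/def2-SVP in the gas phase. The two ends of the path are separated by a reaction energy of 77.1 kcal/mol in electronic energy between the minima at the two ends of the path at ωB97M-V/def2-TZVP//B3LYP-D3(BJ)/def2-SVP in the gas phase.

I go through the guesses one at a time. On the distance between the hydrogens: the blind forecast of 1.00 Å for H7a-H7b at the transition state came out 0.08 Å too long, which counts as a hit. On the departing hydrogen's distance to carbon: the forecast of 1.50 Å for C7-H7b came out 0.39 Å too short. On the place of the saddle point along the path: the blind forecast that the transition state would be late does not hold: this is a central transition state. On the height of the climb: the blind forecast of 88.0 kcal/mol for the barrier in electronic energy above the minimum at the reactant end of the path at ωB97M-V/def2-TZVP//B3LYP-D3(BJ)/def2-SVP in the gas phase came out 3.9 kcal/mol too low.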